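Let us start with what the forecaster can see: two structures, the bonds that change, the level and the medium. It sees no number of the calculation, and neither do we for the moment. So we draw the molecules on the board and read them slowly.

As drawn, from left to right, this step is a [2+2] cycloaddition of two ketenes to a 4-alkylidene beta-lactone (the diketene type).

Partner A is `CC[CH:8]=[C:7]=O`, which bears C7 and C8, and partner B is `COC=[C:3]=[O:6]`, which bears C3 and O6.

On the board, C8 is the terminal carbon of partner A and bears the ethyl group, and C7 is the central carbon of that ketene. In partner B, C3 is the central carbon and O6 is the oxygen attached to it, and the methoxy group sits on the neighbouring carbon. The product as drawn holds a four-membered ring. Two new bonds close it: C8-C3 and C7-O6.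

The forecaster reasoned that the ethyl group should make C8 a somewhat better nucleophile. The methoxy group should blunt the electrophilicity of C3. The forecaster concluded that the two effects would roughly cancel, and that the barrier would come out near a typical one for ketene dimerization. The forecaster pictured C8-C3 at the transition state as a partly made bond. It expected C7-O6 to stay considerably longer, because the oxygen would close on C7 only once charge separation had developed. The forecaster judged the transition state central, with one bond partly made and the other barely begun.

Now we put the forecast aside and turn to the calculation, beginning with the geometry. The saddle point, with a single imaginary frequency of 246i cm-1, has C8-C3 at 1.71 Å at the transition state. The forecast of 2.05 Å for C8-C3 was 0.34 Å too long. On the oxygen side of the ring we find C7-O6 at 2.50 Å. The forecast of 2.45 Å for C7-O6 was 0.05 Å too short, which counts as a hit. For scale, we write beside these C8-C3 at 1.51 Å at the product end of the path and C7-O6 at 1.39 Å.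

Lengths are one measure, and we want a second one on the board. For that measure, charges are IAO charges and bond orders are Wiberg bond orders in the IAO basis, at B3LYP-D3(BJ)/def2-SVP. The bond order of C8-C3 at the transition state, 0.65, is larger than that of C7-O6, 0.12. Set against the whole path, C8-C3 has made 65% of its change in bond order at the transition state, and C7-O6 has made 12% of its change in bond order. Over the pair, the two forming bonds have made 39% of their change in bond order on average. The blind forecast that the transition state would be central does not hold: the transition state is early. Along the path the bonds change in one stage, and along the path C7-O6 lags behind C8-C3. The bonds of the two ketenes that lose order also belong on the board, and the same structure has a C8-C7 bond order of 1.23 at the transition state and a C3-O6 bond order of 1.49.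

Next we ask which partner gives and which one takes. Partner A has given up 0.46 e of charge at the transition state, and partner B has taken up 0.46 e of charge at the transition state. Atom by atom, we write down a charge of -0.27 e on O6 at the reactant end of the path and a charge of -0.54 e on O6 at the transition state. For the carbon at the other end of the new carbon-carbon bond we write down a charge of -0.35 e on C8 at the reactant end of the path and a charge of -0.21 e on C8 at the transition state. Among the frontier orbitals, the gap from the HOMO of partner A to the LUMO of partner B at B3LYP-D3(BJ)/def2-SVP, 4.7 eV, is smaller than the gap from the HOMO of partner B to the LUMO of partner A at B3LYP-D3(BJ)/def2-SVP, 5.2 eV.

That leaves the energy, and we fix our convention before writing any of it: barriers are counted from the complex of the two partners; unless something else is named they are given in electronic energy, in the gas phase, at ωB97M-V/def2-TZVP//B3LYP-D3(BJ)/def2-SVP. We begin with what it costs to bend each partner. The electronic distortion energy of partner B at B3LYP-D3(BJ)/def2-SVP in the gas phase, 26.4 kcal/mol, is larger than that of partner A, 11.0 kcal/mol. Starting from the separated molecules instead, the 11.0 kcal/mol of electronic energy to distort partner A, the 26.4 kcal/mol of electronic energy to distort partner B and the electronic interaction energy of -27.2 kcal/mol between them add up to the barrier of 10.2 kcal/mol in electronic energy above the separated molecules at B3LYP-D3(BJ)/def2-SVP in the gas phase.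

Beyond the saddle point, the path runs on to the product, and the two ends of it differ by a -36.2 kcal/mol reaction energy in electronic energy between the minima at the two ends of the path at ωB97M-V/def2-TZVP//B3LYP-D3(BJ)/def2-SVP in the gas phase. Back at the point where the step begins, the calculation arrives at a 16.1 kcal/mol barrier in electronic energy above the complex of the two partners at ωB97M-V/def2-TZVP//B3LYP-D3(BJ)/def2-SVP in the gas phase. The blind forecast of 22.0 kcal/mol for the barrier in electronic energy above the complex of the two partners at ωB97M-V/def2-TZVP//B3LYP-D3(BJ)/def2-SVP in the gas phase was 5.9 kcal/mol too high.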